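In the ketene `C[C:4](Cl)=[C:8]=O` the terminal carbon C4 bears a methyl group and a chlorine atom and is doubly bonded to C8, which carries the ketene oxygen; in `[CH2:1]=[O:5]` a bare methylene end, C1, is doubly bonded to O5. The step as drawn is `C[C:4](Cl)=[C:8]=O.[CH2:1]=[O:5]>>C[C@@:4]1(Cl)[C:8](=O)[O:5][CH2:1]1`. As drawn, from left to right, this step is a [2+2] cycloaddition of a ketene with a carbonyl compound to a beta-lactone. C4-C1 forms and C8-O5 forms, while C4-C8 drops to a single bond and C1-O5 drops to a single bond. The product `C[C@]1(Cl)COC1=O` holds a four-membered ring.

From these structures the forecaster reasoned that C8 should be strongly electrophilic. It expected the chlorine on C4 to lower the barrier and the methyl group to counteract this slightly. The forecaster judged the oxygen of formaldehyde a weak nucleophile, and it concluded that an uncatalysed step would stay costly. The forecaster argued that trading two pi bonds for two sigma bonds should release much energy, and that the four-membered ring should give part of it back.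

How high does the climb come out? Unless something else is named, an energy here is an electronic energy at ωB97M-V/def2-TZVP on geometries from B3LYP-D3(BJ)/def2-SVP in the gas phase, and a barrier is counted from the separated molecules. The calculation finds a barrier in electronic energy above the separated molecules at ωB97M-V/def2-TZVP//B3LYP-D3(BJ)/def2-SVP in the gas phase that comes to 20.0 kcal/mol. The blind forecast of 29.0 kcal/mol for the barrier in electronic energy above the separated molecules at ωB97M-V/def2-TZVP//B3LYP-D3(BJ)/def2-SVP in the gas phase lies 9.0 kcal/mol over the calculated value.

Zero-point energy is the first correction to the bare electronic energy. With it the step has a barrier in electronic energy with zero-point energy above the separated molecules at ωB97M-V/def2-TZVP//B3LYP-D3(BJ)/def2-SVP in the gas phase that comes to 22.0 kcal/mol. On the next rung the saddle point shows a barrier in enthalpy above the separated molecules at ωB97M-V/def2-TZVP//B3LYP-D3(BJ)/def2-SVP in the gas phase that comes to 20.8 kcal/mol. The free energy of activation is the free energy of the transition state minus that of the starting point, both taken at a chosen standard state. For this quantity the calculation arrives at a barrier in free energy (harmonic, 1 atm) above the separated molecules at ωB97M-V/def2-TZVP//B3LYP-D3(BJ)/def2-SVP in the gas phase that comes to 33.5 kcal/mol. The treatment of low modes is the next choice. Switching that treatment yields a barrier in free energy (low modes after Grimme, 1 atm) above the separated molecules at ωB97M-V/def2-TZVP//B3LYP-D3(BJ)/def2-SVP in the gas phase that comes to 33.7 kcal/mol. The standard state is the last choice. The calculation carries both treatments over to it, with a barrier in free energy (harmonic, 1 M) above the separated molecules at ωB97M-V/def2-TZVP//B3LYP-D3(BJ)/def2-SVP in the gas phase that comes to 31.6 kcal/mol and a barrier in free energy (low modes after Grimme, 1 M) above the separated molecules at ωB97M-V/def2-TZVP//B3LYP-D3(BJ)/def2-SVP in the gas phase that comes to 31.8 kcal/mol.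

A second starting point lies at the reactant end of the path. Counted from the complex of the two partners the barrier in electronic energy at B3LYP-D3(BJ)/def2-SVP in the gas phase is 6.6 kcal/mol higher than counted from the separated molecules. Keep basis-set superposition in mind: with a double-zeta basis, partners that sit close use each other's basis functions, so the complex and the saddle point both come out a few kcal/mol too low relative to the separated molecules. The kinds of energy can now be walked through once more from this second starting point. The same saddle point shows a barrier in electronic energy above the complex of the two partners at ωB97M-V/def2-TZVP//B3LYP-D3(BJ)/def2-SVP in the gas phase that comes to 24.3 kcal/mol. Along the same ladder stand a barrier in enthalpy above the complex of the two partners at ωB97M-V/def2-TZVP//B3LYP-D3(BJ)/def2-SVP in the gas phase that comes to 23.6 kcal/mol and a barrier in free energy (harmonic, 1 atm) above the complex of the two partners at ωB97M-V/def2-TZVP//B3LYP-D3(BJ)/def2-SVP in the gas phase that comes to 28.5 kcal/mol.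

What remains is where the step leads. The step carries a reaction energy in electronic energy between the separate, relaxed molecules of the two sides at ωB97M-V/def2-TZVP//B3LYP-D3(BJ)/def2-SVP in the gas phase that comes to -43.4 kcal/mol. The blind forecast of -31.0 kcal/mol for the reaction energy in electronic energy between the separate, relaxed molecules of the two sides at ωB97M-V/def2-TZVP//B3LYP-D3(BJ)/def2-SVP in the gas phase lies 12.4 kcal/mol over the calculated value. The path itself has a reaction energy in electronic energy between the minima at the two ends of the path at ωB97M-V/def2-TZVP//B3LYP-D3(BJ)/def2-SVP in the gas phase that comes to -39.1 kcal/mol. A companion figure for that path is a reaction energy in electronic energy between the minima at the two ends of the path at B3LYP-D3(BJ)/def2-SVP in the gas phase that comes to -35.6 kcal/mol.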